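`Clc1ccc([CH:1]=[N+:4]=[N-:6])cc1.C/[CH:5]=[CH:8]/C=O`

Look first at what the reacting atoms carry. C1 bears a chlorophenyl ring, C5 a methyl group and C8 an aldehyde group, while N6 stands at the end of the chain through N4. Here is the step as drawn: `Clc1ccc([CH:1]=[N+:4]=[N-:6])cc1.C/[CH:5]=[CH:8]/C=O>>C[C@@H:5]1[C@@H:1](c2ccc(Cl)cc2)[N:4]=[N:6][C@H:8]1C=O`. The step drawn here, read from left to right, is a 1,3-dipolar cycloaddition of a diazo compound to an alkene. C1-C5 and N6-C8 are the new bonds, and with N4 they close a ring of five atoms. C5-C8 drops to a single bond, and so does C1-N4.

Before we take any number, let us retell what a forecaster made of these structures. The forecaster reasoned that the aldehyde group should lower the empty orbital of the alkene and ease the climb. It thought the methyl group on C5 would add a little to the barrier. The forecaster expected a barrier typical of an activated dipole meeting an electron-poor alkene. For the whole step, the forecaster argued that two pi bonds should give way to two sigma bonds and, mistakenly, that a strong nitrogen-nitrogen double bond should be gained, though N4-N6 is already double in the drawn diazo compound and simply stays so. It expected the lost conjugation of the enal and the aryl diazo unit to cost something, and it still judged the step to run downhill.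

Now we need an energy, and unless something else is named, barriers are counted from the separated molecules and given in electronic energy, in the gas phase, at ωB97M-V/def2-TZVP//B3LYP-D3(BJ)/def2-SVP. For this step the calculation gives a barrier that comes to 10.7 kcal/mol above the separated molecules, in electronic energy at ωB97M-V/def2-TZVP//B3LYP-D3(BJ)/def2-SVP in the gas phase. The blind forecast of 12.0 kcal/mol for the barrier in electronic energy above the separated molecules at ωB97M-V/def2-TZVP//B3LYP-D3(BJ)/def2-SVP in the gas phase turned out 1.3 kcal/mol too high, which counts as a hit.

The two partners also form a complex, and that gives us a second place to start. Counted that way, we find a barrier that comes to 15.2 kcal/mol above the complex of the two partners, in electronic energy at ωB97M-V/def2-TZVP//B3LYP-D3(BJ)/def2-SVP in the gas phase. Counted from the complex of the two partners the barrier in electronic energy at B3LYP-D3(BJ)/def2-SVP in the gas phase is 6.9 kcal/mol higher than counted from the separated molecules. One caution: in a basis of this size each partner borrows the other's basis functions once the two are close, which lowers the complex and the transition state by a few kcal/mol against the separated molecules (basis-set superposition).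

Next we ask how far the number moves with the method. Keeping the structures of the saddle point and of the minima on both sides as B3LYP-D3(BJ)/def2-SVP gave them, the barrier in electronic energy above the separated molecules in the gas phase is 6.7 kcal/mol at B3LYP-D3(BJ)/def2-SVP, 14.6 kcal/mol at B3LYP/6-31G(d), 10.3 kcal/mol at B3LYP-D3(BJ)/def2-TZVP, 12.9 kcal/mol at ωB97X-D/def2-TZVP and 10.7 kcal/mol at ωB97M-V/def2-TZVP. Taking these one at a time, going from B3LYP-D3(BJ)/def2-SVP to B3LYP-D3(BJ)/def2-TZVP//B3LYP-D3(BJ)/def2-SVP, in electronic energy in the gas phase, raises the barrier, counted from the separated molecules, by 3.6 kcal/mol. Along the same line, going from B3LYP-D3(BJ)/def2-SVP to ωB97X-D/def2-TZVP//B3LYP-D3(BJ)/def2-SVP, in electronic energy in the gas phase, raises the barrier, counted from the separated molecules, by 6.2 kcal/mol. And going from B3LYP-D3(BJ)/def2-SVP to B3LYP/6-31G(d)//B3LYP-D3(BJ)/def2-SVP, in electronic energy in the gas phase, raises the barrier, counted from the separated molecules, by 7.9 kcal/mol.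

Last we bring in a surrounding medium. At B3LYP-D3(BJ)/def2-SVP, in electronic energy, a conductor-like polarizable continuum model of acetonitrile in place of the gas phase raises the barrier, counted from the separated molecules, by 1.7 kcal/mol. Likewise, at B3LYP-D3(BJ)/def2-SVP, in electronic energy, the SMD (solvation model based on density) continuum model of acetonitrile in place of the gas phase raises the barrier, counted from the separated molecules, by 1.9 kcal/mol. And at B3LYP-D3(BJ)/def2-SVP, in electronic energy, the SMD (solvation model based on density) continuum model of toluene in place of the gas phase raises the barrier, counted from the separated molecules, by 1.7 kcal/mol.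

Now we look at where the step leads. We find a reaction energy of -31.3 kcal/mol between the separate, relaxed molecules of the two sides, in electronic energy at ωB97M-V/def2-TZVP//B3LYP-D3(BJ)/def2-SVP in the gas phase. The blind forecast of -38.0 kcal/mol for the reaction energy in electronic energy between the separate, relaxed molecules of the two sides at ωB97M-V/def2-TZVP//B3LYP-D3(BJ)/def2-SVP in the gas phase turned out 6.7 kcal/mol too low. The path has a reaction energy of -25.9 kcal/mol between the minima at the two ends of the path, in electronic energy at ωB97M-V/def2-TZVP//B3LYP-D3(BJ)/def2-SVP in the gas phase. The calculation also holds a reaction energy of -16.0 kcal/mol between the minima at the two ends of the path, in electronic energy at B3LYP-D3(BJ)/def2-SVP in the gas phase.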